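`N#[N+]c1c([N-]C(N(c2[c:3]cc(OCc3ccccc3)cc2[N+]([O-])=O)C[CH:5]=[CH2:1])=O)n(C)nc1C`

The bonds to find in this drawing are C5-C3 and C1-C5: `N#[N+]c1c([N-]C(N(c2[c:3]cc(OCc3ccccc3)cc2[N+]([O-])=O)C[CH:5]=[CH2:1])=O)n(C)nc1C>>[N+]([O-])(c1c2N(C(=O)[N-]c3n(C)nc(C)c3[N+]#N)C[C@H:5]([CH2:1])[c:3]2cc(OCc2ccccc2)c1)=O`. C5-C3 is the new bond. C1-C5 becomes single. No bond is drawn as broken outright.

What sits on and next to these atoms? C3 is a carbon of the aryl ring, drawn with an open valence and no hydrogen. Beside it stands the ring carbon that carries the nitrogen of the carbonyl unit. That same nitrogen carries the allyl group, with C5 as its middle carbon and C1 as its terminal methylene, so C3 and C5 are tied together through that nitrogen. On the aryl ring, a nitro group stands on the other carbon beside the nitrogen-bearing one, and a benzyloxy group stands two ring atoms along from C3. In the product, the open valence sits on C1, a methylene group attached to the new ring at C5.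

The drawing shows a five-membered ring closure by an aryl radical onto an allyl group.

How close are C5 and C3 at the transition state, and how much has C1-C5 changed there? The computed structure has C5-C3 of length 2.32 Å at the saddle, beside C1-C5 at 1.34 Å at the saddle. For comparison, there is C1-C5 at 1.32 Å at the start of the path. The opposite side of the step has C5-C3 measuring 1.52 Å at the end of the path and C1-C5 at 1.48 Å at the end of the path.

Now the energies: gas-phase electronic energy is meant, counted from the starting minimum. Coordinates and energies were computed with OrbMol v2 (a neural network potential).

What does it cost to reach that transition state? The computation gives a 2.0 kcal/mol barrier. And where does the step finish? The computed balance for the whole step is a reaction energy of -34.4 kcal/mol, from the first minimum to the last. The barrier rests on a single starting conformer. The potential was fitted to ωB97M-V with def2-TZVPD.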